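Take a look at the two molecules as drawn. In `C[CH:5]=[N+:8]=[N-:9]` a methyl group sits on C5, and C5 is joined through N8 to the terminal nitrogen N9. In `CCOC(=O)[CH:1]=[C:7](C)C` the ester group sits on C1, two methyl groups sit on C7, and these two carbons share the double bond. What can these two molecules do with each other? The two ends of the first can add across the double bond of the second, and a ring of five atoms closes. One pairing looks like this: `C[CH:5]=[N+:8]=[N-:9].CCOC(=O)[CH:1]=[C:7](C)C>>CCOC(=O)[C@H:1]1[N:9]=[N:8][C@H:5](C)[C:7]1(C)C`. In that drawing C5-C7 and N9-C1 form. Paths 3 and 4 pair the ends this way, and they end in `CCOC(=O)[C@H:1]1[N:9]=[N:8][C@H:5](C)[C:7]1(C)C` and `CCOC(=O)[C@H:1]1[N:9]=[N:8][C@@H:5](C)[C:7]1(C)C`, two products that differ in configuration at C5. Paths 1 and 2 pair the ends the other way: C5-C1 and N9-C7 form, and the products are `CCOC(=O)[C@H:1]1[C@H:5](C)[N:8]=[N:9][C:7]1(C)C` and `CCOC(=O)[C@@H:1]1[C@H:5](C)[N:8]=[N:9][C:7]1(C)C`, which differ in configuration at C1. Two bonds form on every path, and C5-N8 and the carbon-carbon double bond each drop to a single bond.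

What might someone conclude from the drawings alone? The forecaster reasoned that C5 would be the nucleophilic end of the dipole and that C7 would be the electrophilic carbon of the alkene. It reasoned that the two methyl groups on C7 would raise all four barriers and would leave that polarity match in place. The forecaster expected that paths 3 and 4 would lie below paths 1 and 2. The forecaster thought that paths 1 and 2 would put C5 on the deactivated carbon C1 and would ask a weakly nucleophilic nitrogen to bond to C7. The forecaster expected that path 1 would lie below path 2, with methyl and ester on opposite faces in path 1 and on one face in path 2. It judged that this contrast would be smaller in paths 3 and 4, and it expected that path 3 would lie slightly below path 4.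

The level is ωB97M-V/def2-TZVP//B3LYP-D3(BJ)/def2-SVP in the gas phase, the energies are given in electronic energy and a barrier is counted from the separated molecules, unless something else is named. As for the four barriers, the blind forecast that the barriers would rise in the order path 3, path 4, path 1 and path 2 stays open: the calculation does not settle it: in rising order of the barrier in electronic energy above the separated molecules at ωB97M-V/def2-TZVP//B3LYP-D3(BJ)/def2-SVP in the gas phase: path 2, 12.1 kcal/mol, and path 1, 12.3 kcal/mol, and path 4, 12.9 kcal/mol, and path 3, 13.1 kcal/mol, about the same.

What do the transition states look like? Charges are IAO charges and bond orders are Wiberg bond orders in the IAO basis, at B3LYP-D3(BJ)/def2-SVP. Begin with the pairing of C5 and C7. The optimised structures give 2.17 Å for C5-C7 and 2.41 Å for N9-C1 at the transition state of path 3; at the transition state of path 3, C5-C7 is further along than N9-C1. The companion structure comes to 2.18 Å for C5-C7 and 2.40 Å for N9-C1 at the transition state of path 4, and at the transition state of path 4, N9-C1 is less advanced than C5-C7. Now the other pairing, with 2.27 Å for C5-C1 and 2.17 Å for N9-C7 at the transition state of path 1 and then 2.31 Å for C5-C1 and 2.14 Å for N9-C7 at the transition state of path 2. And where do these saddle points stand along the paths? The transition state is early in all four paths.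

How do the energies compare? Put the two paths of the pairing of C5 and C1 side by side. The barrier in electronic energy above the separated molecules at ωB97M-V/def2-TZVP//B3LYP-D3(BJ)/def2-SVP in the gas phase of path 2 and that of path 1 lie 0.2 kcal/mol apart, which counts as about the same, and path 2 and path 1 lie too close to name a winner. Across all four paths, the calculation comes to a range of 1.0 kcal/mol between the lowest and the highest value of the barrier in electronic energy above the separated molecules at ωB97M-V/def2-TZVP//B3LYP-D3(BJ)/def2-SVP in the gas phase in the series.

Which atoms tell the two pairings apart? Start with C5. In rising order of the charge on C5 at the transition state: path 3, -0.12 e, and path 4, -0.12 e, about the same; path 1, -0.09 e, and path 2, -0.09 e, about the same. Now move to N9. In rising order of the charge on N9 at the transition state: path 1, -0.11 e, and path 2, -0.11 e, about the same; path 3, -0.07 e, and path 4, -0.07 e, about the same. Over on the ester-bearing molecule you meet a charge of -0.25 e on C1 at the transition state of path 3 and a charge of 0.06 e on C7. The other pairing brings a charge of -0.23 e on C1 at the transition state of path 1 and a charge of 0.06 e on C7.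

And what about the products themselves, once each ring has closed? In rising order of the reaction energy in electronic energy between the separate, relaxed molecules of the two sides at ωB97M-V/def2-TZVP//B3LYP-D3(BJ)/def2-SVP in the gas phase: path 1, -42.1 kcal/mol; path 2, -38.7 kcal/mol; path 3, -35.8 kcal/mol, and path 4, -35.5 kcal/mol, about the same.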